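Let us begin with what is drawn on the board. In `C[C:2](=[O:8])[CH:10]=[C:1]=[O:9]` a methyl group sits on C2, O8 is double-bonded to C2, and C1 is double-bonded to both C10 and O9. Its partner in our first member is `FC(F)(F)[C:6]#[CH:5]`, with a trifluoromethyl group on C6 and a hydrogen on C5. In our second member the partner is `C[Si](C)(C)[C:6]#[CH:5]`, with a trimethylsilyl group in that same place on C6. The whole change reads `C[C:2](=[O:8])[CH:10]=[C:1]=[O:9].FC(F)(F)[C:6]#[CH:5]>>C[c:2]1[o:8][cH:5][c:6](C(F)(F)F)[c:1](=[O:9])[cH:10]1`, and the other member carries the same labels. Two bonds form, O8-C5 and C1-C6. The product `C[c:2]1[cH:10][c:1](=[O:9])[c:6](C(F)(F)F)[cH:5][o:8]1` carries a six-membered ring. The one group we vary stands directly on C6, an atom that takes on a new bond, and next to C5, which takes on the other.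

From these structures the forecaster reasoned that the triple bond would donate electrons to C1. It reasoned that anything adding electron density to the triple bond should lower the barrier, and that stabilizing positive character at C5 should lower it too. The forecaster expected the trimethylsilyl group to do both. The forecaster thought the trifluoromethyl group would do the opposite and pull electron density out of the triple bond. The forecaster concluded that the trimethylsilyl member would have the clearly lower barrier. It reasoned that the electronics of the alkyne would only partly control the height, and it guessed a gap to match.

Unless something else is named, an energy here is an electronic energy at ωB97M-V/def2-TZVP on geometries from B3LYP-D3(BJ)/def2-SVP in the gas phase, and a barrier is counted from the separated molecules. The blind forecast that the trimethylsilyl member would have the lower barrier holds: the barrier in electronic energy above the separated molecules at ωB97M-V/def2-TZVP//B3LYP-D3(BJ)/def2-SVP in the gas phase for the trimethylsilyl member, 20.0 kcal/mol, is lower than that for the trifluoromethyl member, 21.4 kcal/mol. Set side by side, the barrier in electronic energy above the separated molecules at ωB97M-V/def2-TZVP//B3LYP-D3(BJ)/def2-SVP in the gas phase of the trimethylsilyl member lies 1.4 kcal/mol below that of the trifluoromethyl member. On the size of that gap, the blind forecast of 5.0 kcal/mol for the gap by which the trimethylsilyl member would lie below the other, both barriers taken in electronic energy above the separated molecules at ωB97M-V/def2-TZVP//B3LYP-D3(BJ)/def2-SVP in the gas phase, came out 3.6 kcal/mol too large.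

Now we look at the two transition states, one bond at a time. The bond orders are of Wiberg's kind, in the IAO basis, at B3LYP-D3(BJ)/def2-SVP. We take C1-C6 now, at the atom that bears the group. The share of its change in bond order that C1-C6 has made at the transition state of the trifluoromethyl member, 23%, is smaller than that at the transition state of the trimethylsilyl member, 31%. Then we turn to O8-C5, on the neighbouring atom C5. The share of its change in bond order that O8-C5 has made at the transition state of the trimethylsilyl member, 16%, is smaller than that at the transition state of the trifluoromethyl member, 23%. Within each member we can compare the pair directly: at the transition state of the trifluoromethyl member, C1-C6 and O8-C5 are about equally far along, and at the transition state of the trimethylsilyl member, C1-C6 is further along than O8-C5. Taking the pair as a mean, the mean share of their change in bond order that the two forming bonds have made at the transition state of the trifluoromethyl member, 23%, and that at the transition state of the trimethylsilyl member, 23%, are about the same. How evenly do the bonds change across the two members? The synchronicity at the transition state of the trifluoromethyl member, 1.00, is larger than that at the transition state of the trimethylsilyl member, 0.67. And where on the path do these structures stand? The transition state is early in both members.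

Where does each step end? The reaction energy in electronic energy between the separate, relaxed molecules of the two sides at ωB97M-V/def2-TZVP//B3LYP-D3(BJ)/def2-SVP in the gas phase for the trimethylsilyl member, -52.7 kcal/mol, is higher than that for the trifluoromethyl member, -61.8 kcal/mol. For the last line on our board, the barrier in electronic energy above the separated molecules at B3LYP-D3(BJ)/def2-SVP in the gas phase for the trimethylsilyl member, 11.6 kcal/mol, is lower than that for the trifluoromethyl member, 13.8 kcal/mol.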